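I start with what the drawing tells me. `CCC(=O)c1ccc([N:9]2[CH2:6][C:2]2(C#N)C#N)cc1>>CCC(=O)c1ccc([N+:9](=[CH2:6])[C-:2](C#N)C#N)cc1` The three-membered ring is made of N9, C6 and C2. N9 carries a benzene ring with a propanoyl ketone in the para position, C6 is a plain methylene, and C2 carries two cyano groups. As drawn, from left to right, this step is a ring opening of an aziridine to an azomethine ylide. The bond that breaks is C2-C6, the carbon-carbon bond of the ring, and N9-C6 rises to a double bond. On the right-hand side, N9 has a formal plus charge and C2 a formal minus charge.

So how high is the climb to the saddle point, and which figure do I write in my notebook? Does that figure stay put when the kind of energy or the method changes? First the ground rules: barriers are counted from the reactant at its lowest located minimum; unless something else is named they are given in electronic energy, in the gas phase, at ωB97M-V/def2-TZVP//B3LYP-D3(BJ)/def2-SVP. On that footing the calculation gives a barrier of 32.8 kcal/mol in electronic energy above the reactant at its lowest located minimum at ωB97M-V/def2-TZVP//B3LYP-D3(BJ)/def2-SVP in the gas phase.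

Now I go through the kinds of energy, one at a time. With the zero-point term included, the saddle point stands at a barrier of 31.4 kcal/mol in electronic energy with zero-point energy above the reactant at its lowest located minimum at ωB97M-V/def2-TZVP//B3LYP-D3(BJ)/def2-SVP in the gas phase. Enthalpy is the next kind, and here the calculation has a barrier of 31.4 kcal/mol in enthalpy above the reactant at its lowest located minimum at ωB97M-V/def2-TZVP//B3LYP-D3(BJ)/def2-SVP in the gas phase. Free energy comes after that, with a barrier of 31.2 kcal/mol in free energy (harmonic, 1 atm) above the reactant at its lowest located minimum at ωB97M-V/def2-TZVP//B3LYP-D3(BJ)/def2-SVP in the gas phase.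

The treatment of low modes after Grimme gives each vibration an entropy between that of a harmonic oscillator and that of a free rotor, the softer the vibration, the closer to the rotor, while zero-point energy and enthalpy stay harmonic. That treatment gives a barrier of 31.3 kcal/mol in free energy (low modes after Grimme, 1 atm) above the reactant at its lowest located minimum at ωB97M-V/def2-TZVP//B3LYP-D3(BJ)/def2-SVP in the gas phase. The standard state is the last thing to vary, and the harmonic treatment there has a barrier of 31.2 kcal/mol in free energy (harmonic, 1 M) above the reactant at its lowest located minimum at ωB97M-V/def2-TZVP//B3LYP-D3(BJ)/def2-SVP in the gas phase. The low-mode treatment at that same standard state has a barrier of 31.3 kcal/mol in free energy (low modes after Grimme, 1 M) above the reactant at its lowest located minimum at ωB97M-V/def2-TZVP//B3LYP-D3(BJ)/def2-SVP in the gas phase.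

Next I keep the structures and change the method: on the geometries optimised at B3LYP-D3(BJ)/def2-SVP, the saddle point's and those of the minima on both sides, the barrier in electronic energy above the reactant at its lowest located minimum in the gas phase comes to 24.7 kcal/mol at B3LYP-D3(BJ)/def2-SVP, 32.7 kcal/mol at M06-2X/6-311+G(d,p), 29.1 kcal/mol at PBE0-D3(BJ)/def2-TZVP, 31.0 kcal/mol at ωB97X-D/6-311+G(d,p) and 32.8 kcal/mol at ωB97M-V/def2-TZVP. Now I take each method in turn against the level that supplied the geometries. In electronic energy in the gas phase, the change from B3LYP-D3(BJ)/def2-SVP to PBE0-D3(BJ)/def2-TZVP//B3LYP-D3(BJ)/def2-SVP raises the barrier, counted from the reactant at its lowest located minimum, by 4.5 kcal/mol. Next, in electronic energy in the gas phase, the change from B3LYP-D3(BJ)/def2-SVP to ωB97X-D/6-311+G(d,p)//B3LYP-D3(BJ)/def2-SVP raises the barrier, counted from the reactant at its lowest located minimum, by 6.3 kcal/mol. Finally, in electronic energy in the gas phase, the change from B3LYP-D3(BJ)/def2-SVP to M06-2X/6-311+G(d,p)//B3LYP-D3(BJ)/def2-SVP raises the barrier, counted from the reactant at its lowest located minimum, by 8.1 kcal/mol.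

That leaves the question of where the step ends up. The step carries a 7.7 kcal/mol reaction energy in electronic energy between the minima at the two ends of the path at ωB97M-V/def2-TZVP//B3LYP-D3(BJ)/def2-SVP in the gas phase. The ring opening shows a -0.1 kcal/mol reaction energy in electronic energy between the minima at the two ends of the path at B3LYP-D3(BJ)/def2-SVP in the gas phase.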